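In `[CH:7]#[N+:4][NH-:6].COC[C:3]1=[CH:9]CCC1>>COC[C@@:3]12CCC[C@@H:9]1[NH:6][N:4]=[CH:7]2` the two ends of the ring double bond differ: C3 bears the methoxymethyl group and a ring methylene, while C9 bears one hydrogen and a ring methylene. The other partner carries only hydrogens, one on C7 and one on N6, with the formal positive charge on the central N4 and the formal negative charge on N6. Two bonds form, C7-C3 and N6-C9, so C3 becomes a quaternary center and C9 keeps its hydrogen. C3-C9 drops to a single bond, C7-N4 drops from a triple to a double bond, and the atoms C3, C7, N4, N6 and C9 end up in a new five-membered ring fused to the old one.

As drawn, from left to right, this step is a 1,3-dipolar cycloaddition of a nitrile imine to an alkene.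

From the structures one would expect a low barrier to start from, since an unsubstituted dipole should be very reactive toward a simple alkene. The forecaster reasoned that two features should push that barrier up. It reasoned that the dipole carbon would have to approach the substituted end and create a quaternary center at C3. It judged that placing nitrogen on the bare C9 would be the orientation disfavored by the electronic bias of the dipole. For the reaction energy, the forecaster expected a strongly negative value. It reasoned that two pi bonds would be traded for two sigma bonds and a carbon-nitrogen double bond. It thought that the quaternary center would take some of the exothermicity away.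

For the numbers that follow, unless something else is named, barriers are counted from the separated molecules and given in electronic energy, in the gas phase, at ωB97M-V/def2-TZVP//B3LYP-D3(BJ)/def2-SVP. The calculation finds a 7.8 kcal/mol barrier above the separated molecules, in electronic energy at ωB97M-V/def2-TZVP//B3LYP-D3(BJ)/def2-SVP in the gas phase. The blind forecast of 14.0 kcal/mol for the barrier in electronic energy above the separated molecules at ωB97M-V/def2-TZVP//B3LYP-D3(BJ)/def2-SVP in the gas phase proved 6.2 kcal/mol too high.

All of the barriers below describe one and the same saddle point. Next comes a 9.1 kcal/mol barrier above the separated molecules, in electronic energy with zero-point energy at ωB97M-V/def2-TZVP//B3LYP-D3(BJ)/def2-SVP in the gas phase. The enthalpy of activation is the enthalpy difference between the saddle point and the separated molecules, with zero-point energy, the thermal energy of vibration, rotation and translation, and the pressure-volume term all counted in. That quantity appears as an 8.4 kcal/mol barrier above the separated molecules, in enthalpy at ωB97M-V/def2-TZVP//B3LYP-D3(BJ)/def2-SVP in the gas phase. The step to free energy yields a 21.2 kcal/mol barrier above the separated molecules, in free energy (harmonic, 1 atm) at ωB97M-V/def2-TZVP//B3LYP-D3(BJ)/def2-SVP in the gas phase. A separate treatment of the low modes gives a 21.3 kcal/mol barrier above the separated molecules, in free energy (low modes after Grimme, 1 atm) at ωB97M-V/def2-TZVP//B3LYP-D3(BJ)/def2-SVP in the gas phase. A change of standard state brings a 19.3 kcal/mol barrier above the separated molecules, in free energy (harmonic, 1 M) at ωB97M-V/def2-TZVP//B3LYP-D3(BJ)/def2-SVP in the gas phase. The low-mode treatment on that standard state leaves a 19.4 kcal/mol barrier above the separated molecules, in free energy (low modes after Grimme, 1 M) at ωB97M-V/def2-TZVP//B3LYP-D3(BJ)/def2-SVP in the gas phase.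

The remaining question is where the step leads. The geometry method alone gives a reaction energy that comes to -56.0 kcal/mol between the minima at the two ends of the path, in electronic energy at B3LYP-D3(BJ)/def2-SVP in the gas phase. The single-point energies give a reaction energy that comes to -62.4 kcal/mol between the minima at the two ends of the path, in electronic energy at ωB97M-V/def2-TZVP//B3LYP-D3(BJ)/def2-SVP in the gas phase. The separated species give a reaction energy that comes to -69.5 kcal/mol between the separate, relaxed molecules of the two sides, in electronic energy at ωB97M-V/def2-TZVP//B3LYP-D3(BJ)/def2-SVP in the gas phase. The blind forecast of -48.0 kcal/mol for the reaction energy in electronic energy between the separate, relaxed molecules of the two sides at ωB97M-V/def2-TZVP//B3LYP-D3(BJ)/def2-SVP in the gas phase proved 21.5 kcal/mol too high.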